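`C[C@@H:3]1[C:6](=O)[CH:2]=[C:5]1c1c(F)c(F)c(F)c(F)c1F>>C/[CH:3]=[C:5](/c1c(F)c(F)c(F)c(F)c1F)[CH:2]=[C:6]=O`

`C[C@@H:3]1[C:6](=O)[CH:2]=[C:5]1c1ccc([N+](=O)[O-])cc1>>C/[CH:3]=[C:5](/c1ccc([N+](=O)[O-])cc1)[CH:2]=[C:6]=O`

The two reactions drawn here belong to one class: read from left to right, each is an electrocyclic ring opening of a cyclobutenone to a vinylketene.

The single change between the two structures is the aryl group on C5. The pentafluorophenyl member carries a phenyl ring with fluorine on all five carbons that are free of the bond to C5; the 4-nitrophenyl member carries a phenyl ring with one nitro group on the carbon opposite that bond. The rest of the two reactants is identical. Each is a cyclobutenone whose four-membered ring consists of C3, C6, C2 and C5. C6 is the carbonyl carbon, C2 bears a hydrogen and shares the ring double bond with C5, and C3 bears a methyl group and a hydrogen and is a stereocentre as drawn. In both members C6-C3 breaks, and no new bond forms. C6-C2 rises to a double bond, C5-C3 rises to a double bond, and C2-C5 drops to a single bond. The changed group thus sits directly on a reacting atom: C5 keeps its three neighbours and stands next to C3, one end of the breaking bond. The fluorine atoms and the nitro group lie further off, on the aryl ring. Each product is an open-chain vinylketene: the ketene unit comprises C2, C6 and the oxygen, and the alkene carbons C3 and C5 bear the methyl and aryl groups.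

The energies at both levels rest on the geometries optimised at B3LYP-D3(BJ)/def2-SVP; the kind of energy and the medium stay the same throughout: electronic energy, in the gas phase; either member's barrier starts from the reactant at its lowest located minimum; at 1.0 kcal/mol or less a gap counts as too close to call.

At B3LYP/def2-SVP one finds a barrier of 31.3 kcal/mol for the pentafluorophenyl member and of 28.8 kcal/mol for the 4-nitrophenyl member: the two lie 2.5 kcal/mol apart, and the 4-nitrophenyl member has the lower barrier.

For the pentafluorophenyl member the barrier at B3LYP-D3(BJ)/def2-SVP is 30.7 kcal/mol, for the 4-nitrophenyl member it is 28.3 kcal/mol, a gap of 2.4 kcal/mol with the 4-nitrophenyl member as the lower.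

From B3LYP/def2-SVP to B3LYP-D3(BJ)/def2-SVP the pentafluorophenyl member's barrier moves by -0.6 kcal/mol and the 4-nitrophenyl member's by -0.5 kcal/mol; the 4-nitrophenyl member's barrier less the pentafluorophenyl member's makes a gap of -2.5 kcal/mol before the change and of -2.4 kcal/mol after, a move of 0.1 kcal/mol.

Taking the counted pairs of the class together, 350 pairs of 307 reactions, by size, the median move is 0.6 kcal/mol for a barrier and 0.3 kcal/mol for a gap, and eight gaps of ten move by 0.7 kcal/mol or less; the order that is called at B3LYP/def2-SVP, in 221 pairs, stands at B3LYP-D3(BJ)/def2-SVP in 211, is turned round in none and is too close to call in 10; this pair is one of those counted.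

Where a further pair of the class comes in, take the gap at B3LYP/def2-SVP as the estimate of the gap at B3LYP-D3(BJ)/def2-SVP, usually to within 0.7 kcal/mol; a single barrier is another matter: its median move, 0.6 kcal/mol, is at least twice the gap's, 0.3 kcal/mol; how true either level is lies outside these numbers.

This pair's gap moves by 0.1 kcal/mol, within the 0.7 kcal/mol that eight of ten keep; the 4-nitrophenyl member has the lower barrier at B3LYP/def2-SVP and at B3LYP-D3(BJ)/def2-SVP alike: the order holds.

How often such an estimate holds was counted on some computed cases of the class; for further cases it may hold less often.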